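What has to happen to the atoms in this step, `C[BH-:6](C)[O+:8]=[CH:3]Cc1ccc(F)cc1>>C[B:6](C)[O:8][CH2:3]Cc1ccc(F)cc1`?

Start with the bonds that have to be made and broken: H6-C3 has to form and B6-H6 has to break. The step drawn here, read from left to right, is a hydride shift from boron to carbon in the Lewis adduct of a borane and a carbonyl compound.

Now take the left-hand structure slowly. Boron atom B6 carries four groups: two methyl groups, the hydrogen H6 and the oxygen O8. It bears a formal negative charge. O8 is joined to B6 by a single bond and to C3 by a double bond, and it bears a formal positive charge. The two charges cancel, and the molecule as a whole is neutral. C3 carries one hydrogen of its own and a methylene group. That methylene group links C3 to a six-membered benzene ring, with a fluorine atom on the ring carbon opposite the point of attachment. The methyl groups, the methylene group and the ring are unlabelled, and none of their bonds stands among the changes.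

H6 starts on B6. C3, the atom that receives it, lies two bonds away from B6 through O8, and B6 and C3 share no bond of their own. In the step, B6-H6 breaks, H6-C3 forms and C3-O8 drops to a single bond. B6-O8 is drawn as a single bond on both sides.

The product has a new bond from C3 to H6, which makes C3 a saturated carbon with two hydrogens. B6 now bears three groups, the two methyl groups and O8, and both formal charges are gone.

Both barriers are electronic energies in the gas phase, counted from the reactant at its lowest located minimum, on geometries from B3LYP-D3(BJ)/def2-SVP. This step's barrier reads 12.5 kcal/mol at B3LYP/def2-SVP and 11.3 kcal/mol at B3LYP-D3(BJ)/def2-SVP, a move by -1.2 kcal/mol. Eight of ten of the 120 steps of its class computed alike show a move between -1.9 kcal/mol and -0.5 kcal/mol, with a median of -1.0 kcal/mol: this step lies inside that span. Add the class's median to a barrier at B3LYP/def2-SVP: in eight of ten or more of these steps the sum lay within 0.9 kcal/mol of the barrier at B3LYP-D3(BJ)/def2-SVP; on a next step of the class allow for as much. On this step itself 12.5 kcal/mol with the median added gives 11.5 kcal/mol, 0.2 kcal/mol from the 11.3 kcal/mol at B3LYP-D3(BJ)/def2-SVP: within that allowance; taken as it is, the barrier at B3LYP/def2-SVP misses that at B3LYP-D3(BJ)/def2-SVP by 1.2 kcal/mol; this step is one of the 120 steps counted.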